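`[H]/N=C(/C)[NH:6]/[N:3]=[N:8]\[H]`

One bond has to be made in this step: N6-N8 forms. No bond of the drawn reactant is broken outright. N3-N8, drawn double in the reactant, drops to a single bond. The reactant `[H]/N=C(/C)[NH:6]/[N:3]=[N:8]\[H]` is an open chain in which N6, the nitrogen that carries the amidine carbon, is joined to N3, and N3 in turn to the terminal N8 with its hydrogen. N6 and N8 are both neighbours of N3, so joining them closes a ring of three nitrogen atoms. The product `[H]/N=C(/C)[N@H+:6]1[NH:8][N-:3]1` is drawn with a positive formal charge on N6, which keeps its hydrogen and its carbon substituent, and a negative formal charge on N3, which has only its two ring neighbours. The methyl group and the imine nitrogen of the amidine unit are drawn the same on both sides.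

The saddle point and the minima on both sides of it were optimised at B3LYP-D3(BJ)/def2-SVP in the gas phase; each of the other levels enters as a single point on those structures. Two questions are open for this case. How high is the barrier to closing the ring at the level of the geometries and at each of the others? What does the reaction energy come to at each of them?

As a convention for what comes next, energies are given in electronic energy at B3LYP-D3(BJ)/def2-SVP in the gas phase, unless something else is named, and a barrier is counted from the minimum at the reactant end of the path. For the barrier, keeping the structures of the saddle point and of the minima on both sides as B3LYP-D3(BJ)/def2-SVP gave them, the barrier in electronic energy above the minimum at the reactant end of the path in the gas phase is 87.0 kcal/mol at B3LYP-D3(BJ)/def2-SVP, 87.6 kcal/mol at B3LYP/def2-SVP, 82.6 kcal/mol at M06-2X/def2-TZVP and 82.1 kcal/mol at ωB97M-V/def2-TZVP.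

The reaction energies are taken in the same order of levels. At the level of the geometries the ring closure has a 79.4 kcal/mol reaction energy in electronic energy between the minima at the two ends of the path at B3LYP-D3(BJ)/def2-SVP in the gas phase. With the dispersion term left out, the single points yield an 80.2 kcal/mol reaction energy in electronic energy between the minima at the two ends of the path at B3LYP/def2-SVP//B3LYP-D3(BJ)/def2-SVP in the gas phase. The third level returns a 71.1 kcal/mol reaction energy in electronic energy between the minima at the two ends of the path at M06-2X/def2-TZVP//B3LYP-D3(BJ)/def2-SVP in the gas phase, and the fourth a 72.5 kcal/mol reaction energy in electronic energy between the minima at the two ends of the path at ωB97M-V/def2-TZVP//B3LYP-D3(BJ)/def2-SVP in the gas phase.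

There remain the shifts of the barrier against the level of the geometries. Going from B3LYP-D3(BJ)/def2-SVP to B3LYP/def2-SVP//B3LYP-D3(BJ)/def2-SVP, in electronic energy in the gas phase, moves the barrier, counted from the minimum at the reactant end of the path, by 0.6 kcal/mol, which counts as about the same. Going from B3LYP-D3(BJ)/def2-SVP to M06-2X/def2-TZVP//B3LYP-D3(BJ)/def2-SVP, in electronic energy in the gas phase, lowers the barrier, counted from the minimum at the reactant end of the path, by 4.4 kcal/mol. Going from B3LYP-D3(BJ)/def2-SVP to ωB97M-V/def2-TZVP//B3LYP-D3(BJ)/def2-SVP, in electronic energy in the gas phase, lowers the barrier, counted from the minimum at the reactant end of the path, by 4.9 kcal/mol.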